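In `[BH3-:6][NH3+:9].C/[N:4]=[CH:3]/CC1OCCO1>>[BH2:6][NH2:9].C[NH:4][CH2:3]CC1OCCO1`, H9-N4 and H6-C3 form while H9-N9 and B6-H6 break. The step drawn here, read from left to right, is a transfer of two hydrogens from an amine borane to an imine.

What stands on the left side? The amine borane `[BH3-:6][NH3+:9]` joins B6 to N9. B6 carries three hydrogens, H6 among them, and a formal negative charge; N9 carries three hydrogens, H9 among them, and a formal positive charge. The imine `C/[N:4]=[CH:3]/CC1OCCO1` has a double bond between C3 and N4. A methyl group stands on N4. C3 carries one hydrogen and a methylene group, and that methylene links C3 to a five-membered ring of three carbons and two oxygens, at the ring carbon bonded to both oxygens.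

Where does each hydrogen end up? H9 passes from N9 to N4, and H6 passes from B6 to C3.

What stands on the right side? The boron-nitrogen product `[BH2:6][NH2:9]` has two hydrogens on B6 and two on N9, and it is drawn with no formal charges. In the amine `C[NH:4][CH2:3]CC1OCCO1`, C3-N4 drops to a single bond. N4 now carries the former H9 and the methyl group, and C3 is a methylene carbon that holds the former H6 and its original hydrogen.

One set of geometries, optimised at B3LYP-D3(BJ)/def2-SVP, serves both levels; a reaction energy is the difference between the separate, relaxed molecules of the two sides; electronic energies in the gas phase are used throughout. For this step the calculation gives a reaction energy of -29.6 kcal/mol at M06-2X/def2-TZVP and of -28.3 kcal/mol at ωB97M-V/def2-TZVP; the shift is +1.3 kcal/mol. For this class (127 counted steps), the shift has its median at +1.2 kcal/mol; +0.8 kcal/mol to +1.6 kcal/mol holds eight of ten; this step is among those counted and lies inside that span. For a further step of this class, the estimate of the reaction energy at ωB97M-V/def2-TZVP is the value at M06-2X/def2-TZVP plus 1.2 kcal/mol, allowing 0.4 kcal/mol, as far as that span reaches from the median; it is the shift's spread that the margin measures: how near either level comes to the true value is another matter. Applied to this step, the rule turns -29.6 kcal/mol into -28.4 kcal/mol (plus 1.2 kcal/mol), against -28.3 kcal/mol at ωB97M-V/def2-TZVP, 0.1 kcal/mol away, inside the margin.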